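In `O=C1CC[N+:7](=[CH2:9])[N-:6]1.C[Si](C)(C)[C:8]#[CH:2]>>C[Si](C)(C)[C:8]1=[CH:2][CH2:9][N:7]2CCC(=O)[N:6]21`, C9-C2 and N6-C8 are the new bonds to make, and no bond has to break outright.

As drawn, from left to right, this step is a 1,3-dipolar cycloaddition of an azomethine imine to an alkyne.

What do you have on the left? The first molecule, `[CH2:9]=[N+:7]1CCC(=O)[N-:6]1`, is a five-membered ring of two adjacent nitrogens, two methylene carbons and a carbonyl carbon. Where are its charges? N7 carries the positive charge and a double bond to C9, a methylene carbon outside the ring, while its ring neighbour N6 carries the negative charge and is bonded to the carbonyl carbon. The second molecule, `[CH:2]#[C:8][Si](C)(C)C`, is a terminal alkyne: C2 bears one hydrogen, and C8 bears a trimethylsilyl group.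

And on the right? You have `C[Si](C)(C)[C:8]1=[CH:2][CH2:9][N:7]2CCC(=O)[N:6]12`, a neutral molecule with two five-membered rings that share a nitrogen-nitrogen bond. What becomes of the multiple bonds? C9-N7 drops to a single bond, and C2-C8, triple on the left, is double on the right. What surrounds the reacting atoms now? C9 is a methylene carbon between N7 and C2, and C8 holds both the trimethylsilyl group and N6.

A reaction energy is the difference between the separate, relaxed molecules of the two sides; both levels are run on one set of geometries, from B3LYP-D3(BJ)/def2-SVP; electronic energies in the gas phase are used throughout.

At M06-2X/def2-TZVP this step's reaction energy is -52.2 kcal/mol; at ωB97M-V/def2-TZVP it is -55.2 kcal/mol; that is a shift of -3.0 kcal/mol.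

Within the class, over 137 counted steps, the median shift is -3.2 kcal/mol and eight of ten fall between -4.0 kcal/mol and -2.5 kcal/mol; this step, one of those counted, lies inside that span.

With a further step of this class in hand, the class's rule gives that step's reaction energy at ωB97M-V/def2-TZVP as the one at M06-2X/def2-TZVP less 3.2 kcal/mol, allowing 0.8 kcal/mol, as far as that span reaches from the median; it is the shift's spread that the margin measures: how near either level comes to the true value is another matter.

This step by the rule: -52.2 kcal/mol less 3.2 kcal/mol comes to -55.4 kcal/mol; the value computed at ωB97M-V/def2-TZVP is -55.2 kcal/mol, a gap of 0.2 kcal/mol, inside the margin.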